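Which bonds change in the step `[H]/N=[C:4](/[CH:7]=[CH:6]\C)[NH:5]O>>C[CH:6]([CH:7]=[C:4]=N)[NH:5]O`, how high is its barrier, and what margin belongs on a further step of the same class? The reactant is an amidine: C4 bears the imine nitrogen, N5 and an alkenyl chain attached through C7. N5 carries one hydrogen and a hydroxyl group. Next to C4, C7 bears one hydrogen and is doubly bonded to C6, which carries one hydrogen and a methyl group. A carbon-nitrogen bond forms, a carbon-nitrogen bond breaks, a carbon-carbon single bond becomes a double bond and a carbon-carbon double bond becomes a single bond: this step and the other members of its class, steps that start from one molecule, taken from two public data sets and computed anew, share this pattern of bonds. Of a structure only the changing bonds, and which of them have an atom in common, decide on membership; 9 non-hydrogen atoms is the largest member's size.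

The step is a shift of N5 from C4 to C6, across C7. The new bond N5-C6 forms and N5-C4 breaks. C7-C6 drops to a single bond, and C4-C7 rises to a double bond. At the saddle point the reacting atoms N5, C4, C7 and C6 form a ring of four atoms. The product is a ketenimine: C4 stands between two double bonds, one to C7 and one to the imine nitrogen, and C6 is now a saturated carbon bearing N5, C7, the methyl group and one hydrogen.

Measured from the minimum at the reactant end of the path, the two barriers share one level, B3LYP-D3(BJ)/def2-SVP in the gas phase, which also gave geometries and harmonic frequencies; in this class one molecule passes through the saddle point. Zero-point energy is what a molecule's vibrations keep at absolute zero; a barrier takes in its change from starting point to saddle point. A correction of -2.1 kcal/mol leads from this step's barrier of 58.7 kcal/mol in electronic energy to 56.6 kcal/mol with zero-point energy. In the 165 steps counted for this class the median correction is -1.8 kcal/mol, four in five from -2.9 kcal/mol to -1.1 kcal/mol; this step's correction lies inside that range. With 1.8 kcal/mol taken off, the electronic barrier met the barrier with zero-point energy within 1.1 kcal/mol in at least four of five counted steps; the same serves for a further step of the class. What the median correction gives here, 56.9 kcal/mol, misses the computed 56.6 kcal/mol by 0.3 kcal/mol: inside the margin.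

How often such an estimate holds was counted on some computed cases of the class; for further cases it may hold less often.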